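I start with what is drawn. Here is the propyl member: `[CH:5]#[N+:7][CH2-:2].CCCC[C:8]#[CH:9]>>CCCC[C:8]1=[CH:9][CH2:2][N:7]=[CH:5]1`. The three-atom partner `[CH:5]#[N+:7][CH2-:2]` runs C5, N7, C2. C5 carries one hydrogen and C2 carries two. Neither end bears any other group. The other partner, `[CH:9]#[C:8]CCCC`, is a terminal alkyne. C9 carries only a hydrogen. C8 carries a methylene, and the propyl group hangs on that methylene. The benzyl member brings `[CH:9]#[C:8]CCc1ccccc1` to the same place, with the same methylene on C8 and a benzyl group on it. The change sits not on a reacting atom but on a neighbour of one. Two bonds form, C5-C8 and C2-C9. The product is drawn as a five-membered ring.

The forecaster reasoned that two saturated carbons would insulate the phenyl ring from C8. It expected at most a faint inductive withdrawal at the alkyne. The forecaster judged that the two chains would look nearly alike at C8. The forecaster concluded that the two barriers would coincide, with at most a faint lean toward the benzyl member.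

Now the barriers. Unless something else is named, an energy here is an electronic energy at ωB97M-V/def2-TZVP on geometries from B3LYP-D3(BJ)/def2-SVP in the gas phase, and a barrier is counted from the separated molecules. The blind forecast that the two barriers would come out about the same does not hold: the barrier in electronic energy above the separated molecules at ωB97M-V/def2-TZVP//B3LYP-D3(BJ)/def2-SVP in the gas phase for the propyl member, 9.7 kcal/mol, is higher than that for the benzyl member, 8.0 kcal/mol. Put as one difference, the barrier in electronic energy above the separated molecules at ωB97M-V/def2-TZVP//B3LYP-D3(BJ)/def2-SVP in the gas phase of the propyl member lies 1.7 kcal/mol above that of the benzyl member. The blind forecast of 0.4 kcal/mol for the gap between the two barriers in electronic energy above the separated molecules at ωB97M-V/def2-TZVP//B3LYP-D3(BJ)/def2-SVP in the gas phase came out 1.3 kcal/mol too small.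

Next I go to the transition states. I want each forming bond in each member. The chain stands on C8. I ask about C5-C8, then C2-C9. Bond orders are Wiberg bond orders in the IAO basis and charges are IAO charges, at B3LYP-D3(BJ)/def2-SVP. At the transition state of the propyl member, C2-C9 and C5-C8 are about equally far along. I turn to the other member and ask the same thing: C2-C9 and C5-C8 are about equally far along at the transition state of the benzyl member. Where on the path do these saddle points stand? The transition state is early in both members.

Now I set the two members side by side, atom by atom. The two members are about the same in the mean share of their change in bond order that the two forming bonds have made, the charge on C5, the charge on C2, the charge on C8, the charge on C9 and the synchronicity, all at the transition state.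

Then I look at where the step ends. The reaction energy in electronic energy between the separate, relaxed molecules of the two sides at ωB97M-V/def2-TZVP//B3LYP-D3(BJ)/def2-SVP in the gas phase for the propyl member, -94.3 kcal/mol, is higher than that for the benzyl member, -95.5 kcal/mol.

One check remains on the two barriers. The barrier in electronic energy above the separated molecules at B3LYP-D3(BJ)/def2-SVP in the gas phase for the benzyl member, 5.4 kcal/mol, is lower than that for the propyl member, 7.6 kcal/mol.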